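The question is which bonds change in the step `N#C[C:4]#[N+:8][O-:3].O=C/[CH:9]=[CH:2]/C(F)(F)F>>N#C[C:4]1=[N:8][O:3][C@H:9](C=O)[C@H:2]1C(F)(F)F` and how high its barrier stands.

C4-C2 and O3-C9 have to be made, C4-N8 goes from a triple bond to a double bond, and C2-C9 drops to a single bond; as drawn, no bond is broken outright.

Take the partners in turn. The nitrile oxide `N#C[C:4]#[N+:8][O-:3]` is a chain of atoms: a cyano group on C4, a triple bond from C4 to N8, and a single bond from N8 to O3. N8 bears the formal positive charge and O3 the formal negative charge. C4 and O3 are the two ends of this three-atom unit, with N8 between them. The alkene `O=C/[CH:9]=[CH:2]/C(F)(F)F` offers a two-atom unit, C9 and C2, joined by a double bond drawn trans. C9 carries the formyl group and C2 the trifluoromethyl group, and each of them holds one hydrogen.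

The product `N#C[C:4]1=[N:8][O:3][C@H:9](C=O)[C@H:2]1C(F)(F)F` shows how the two units pair: C4 is bonded to C2, the carbon with the trifluoromethyl group, and O3 is bonded to C9, the carbon with the formyl group. A ring now runs through C4, N8, O3, C9 and C2. In it C4 still holds the cyano group and has a double bond to N8, while C9 and C2 are joined by a single bond and are both stereocentres. The cyano group and the formyl group come through as drawn in the partners, and the product bears no formal charge. One saddle point connects the two sides: at it the reacting atoms form a ring of five atoms, and the formyl group is turned s-cis to the reacting C2-C9 double bond.

Each number in a solvent rests on single points at the gas-phase geometries, in electronic energy at B3LYP-D3(BJ)/def2-SVP, and is set against the gas phase; the barrier is counted from the complex of the two partners; up to 0.5 kcal/mol counts as about the same.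

The calculation gives the step a barrier of 13.2 kcal/mol in the gas phase.

Acetonitrile raises the barrier by 0.2 kcal/mol in the conductor-like model and raises it by 0.5 kcal/mol in SMD: both count as about the same as in the gas phase.

Toluene raises the barrier by 0.1 kcal/mol in the conductor-like model and raises it by 0.8 kcal/mol in SMD: the first counts as about the same as in the gas phase.

In the conductor-like model the barrier comes out about the same in acetonitrile and in toluene: 0.1 kcal/mol apart.

Charges are IAO charges.

The labelled atoms are C4, N8 and O3 of the nitrile oxide and C9 and C2 of the alkene, and at them C4-C2 and O3-C9 form, C4-N8 goes from a triple bond to a double bond, C2-C9 drops to a single bond, and N8-O3 is drawn single on both sides.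

Signs aside, the labelled atoms bear 0.15 e less charge at the transition state than at the reactant end of the path.

Take 100 steps computed alike whose labelled atoms bear over 0.10 e less charge, signs aside, at the transition state: acetonitrile in the conductor-like model lowers the barrier in 31 of them, leaves it about the same in 36 and raises it in 33; this step is among the 36 with about the same barrier; in SMD acetonitrile leaves this step's barrier about the same.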